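Look first at what you have on the board. One molecule is `O=[C:9]=[CH:1]Cl`: C9 is its central carbon, doubly bonded to its oxygen and to C1, and C1 carries a chlorine and a hydrogen. The other is `CCOC[CH:4]=[O:6]`: C4 is its carbonyl carbon, doubly bonded to O6, and C4 carries a hydrogen and a methylene group that bears the ethoxy group. What has to happen to reach `CCOC[C@H:4]1[O:6][C:9](=O)[C@@H:1]1Cl`? C1-C4 forms and C9-O6 forms, while C1-C9 drops to a single bond and C4-O6 drops to a single bond. The chlorine stays on C1, and the methylene group stays on C4. Now count the ring in the product: you find four atoms, one of them an oxygen.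

How high is the saddle point of this step? And what exactly do you quote as "the barrier", when one saddle point can carry several numbers? Let us fix the terms: the level is ωB97M-V/def2-TZVP//B3LYP-D3(BJ)/def2-SVP in the gas phase and the energies are given in electronic energy, unless something else is named; a barrier is counted from the separated molecules. For this saddle point, the calculation arrives at a barrier of 17.0 kcal/mol in electronic energy above the separated molecules at ωB97M-V/def2-TZVP//B3LYP-D3(BJ)/def2-SVP in the gas phase.

Does that number stay put when you change the level of theory? Hold the structures still and change only the way their energies are evaluated. On the geometries optimised at B3LYP-D3(BJ)/def2-SVP, the saddle point's and those of the minima on both sides, the barrier in electronic energy above the separated molecules in the gas phase comes to 12.2 kcal/mol at B3LYP-D3(BJ)/def2-SVP, 10.5 kcal/mol at PBE0-D3(BJ)/def2-SVP, 12.2 kcal/mol at PBE0-D3(BJ)/def2-TZVP, 18.4 kcal/mol at ωB97X-D/def2-TZVP and 17.0 kcal/mol at ωB97M-V/def2-TZVP. How large is each shift against the level that produced the geometries? Take them one at a time. Going from B3LYP-D3(BJ)/def2-SVP to PBE0-D3(BJ)/def2-SVP//B3LYP-D3(BJ)/def2-SVP, in electronic energy in the gas phase, lowers the barrier, counted from the separated molecules, by 1.7 kcal/mol. Next, going from B3LYP-D3(BJ)/def2-SVP to PBE0-D3(BJ)/def2-TZVP//B3LYP-D3(BJ)/def2-SVP, in electronic energy in the gas phase, moves the barrier, counted from the separated molecules, by 0.0 kcal/mol, which counts as about the same. Finally, going from B3LYP-D3(BJ)/def2-SVP to ωB97X-D/def2-TZVP//B3LYP-D3(BJ)/def2-SVP, in electronic energy in the gas phase, raises the barrier, counted from the separated molecules, by 6.2 kcal/mol.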